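`Br[c:5]1o[cH:9][cH:8][cH:6]1.N#C[C:3](C#N)=[CH2:7]`

In both modes of addition the bonds change within a ring of six atoms at the transition state: the four carbons C5, C6, C8 and C9 of the bromofuran `Br[c:5]1o[cH:9][cH:8][cH:6]1` and the two alkene carbons C3 and C7 of `N#C[C:3](C#N)=[CH2:7]`. C5 bears the bromine and C9 a hydrogen; both are joined to the ring oxygen. C3 bears the two cyano groups and C7 is the methylene carbon. The fork lies in which carbon of the alkene meets which of these two furan carbons.

On the ortho path, `Br[c:5]1o[cH:9][cH:8][cH:6]1.N#C[C:3](C#N)=[CH2:7]>>N#C[C:3]1(C#N)[C@@:5]2(Br)O[C@H:9]([CH:8]=[CH:6]2)[CH2:7]1`, the bonds C5-C3 and C9-C7 form, and the dicyano carbon is attached to the brominated bridgehead in `N#CC1(C#N)C[C@H]2C=C[C@]1(Br)O2`. On the meta path, `Br[c:5]1o[cH:9][cH:8][cH:6]1.N#C[C:3](C#N)=[CH2:7]>>N#C[C:3]1(C#N)[C@@H:9]2O[C@@:5](Br)([CH:6]=[CH:8]2)[CH2:7]1`, the bonds C5-C7 and C9-C3 form, and the methylene carbon is attached to the brominated bridgehead in `N#C[C:3]1(C#N)[CH2:7][C@:5]2(Br)[CH:6]=[CH:8][C@H:9]1O2`. The remaining changes are common to both as drawn. C6-C8 rises to a double bond. C5-C6 and C8-C9 each drop to a single bond, and the alkene bond between C3 and C7 drops to a single bond as well. An oxygen-bridged bicycle results either way.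

Three questions are open. How unequal are the two new bonds at each saddle point? Which carbon of the alkene is the one engaged there? How high is each barrier from the common starting point?

The ortho saddle point is taken up at the outset. In the optimised structure, C5-C3 at the ortho transition state, 2.77 Å, is longer than C9-C7, 1.86 Å. For what comes next, the bond orders are of Wiberg's kind, in the IAO basis, at B3LYP-D3(BJ)/def2-SVP. By that count, C9-C7 has covered 61% of the way to its product bond order at the ortho transition state, whereas C5-C3 has covered 15% of the way to its product bond order. As to the sequence, C9-C7 is further along than C5-C3 at the ortho transition state. On the position along the path, the ortho transition state is early.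

The meta saddle point is examined by the same criteria. Here C9-C3 at the meta transition state, 2.57 Å, is longer than C5-C7, 1.87 Å. In terms of bond order, C5-C7 has covered 60% of the way to its product bond order at the meta transition state, and C9-C3 has covered 22% of the way to its product bond order. Accordingly stated by the calculation, C5-C7 is further along than C9-C3 at the meta transition state. On its position, the meta transition state is central. In each structure the bond named in this way is the one to C7, the methylene carbon. Its furan partner is C9, which carries a hydrogen, in C9-C7, and C5, which carries the bromine, in C5-C7.

The energies need a convention: the level is ωB97M-V/def2-TZVP//B3LYP-D3(BJ)/def2-SVP in the gas phase and the energies are given in electronic energy, unless something else is named; a barrier is counted from the separated molecules. Set side by side, the barrier in electronic energy above the separated molecules at ωB97M-V/def2-TZVP//B3LYP-D3(BJ)/def2-SVP in the gas phase on the meta path, 13.1 kcal/mol, and that on the ortho path, 12.4 kcal/mol, are about the same. For the gap itself, the barrier in electronic energy above the separated molecules at ωB97M-V/def2-TZVP//B3LYP-D3(BJ)/def2-SVP in the gas phase of the ortho path and that of the meta path lie 0.7 kcal/mol apart, which counts as about the same. The verdict of the calculation is that the ortho path and the meta path lie too close to name a winner.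

Two further comparisons complete what is shown for this case. For the products, the reaction energy in electronic energy between the separate, relaxed molecules of the two sides at ωB97M-V/def2-TZVP//B3LYP-D3(BJ)/def2-SVP in the gas phase on the ortho path, -14.0 kcal/mol, is higher than that on the meta path, -15.4 kcal/mol. What do the barriers look like when the energies are taken at the level of the geometries? There, the barrier in electronic energy above the separated molecules at B3LYP-D3(BJ)/def2-SVP in the gas phase on the meta path, 8.8 kcal/mol, is higher than that on the ortho path, 6.4 kcal/mol.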